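The bonds to look at in `C[C@H:3]1[CH:7]=[C:4](c2ccc(Cl)cc2)[CH2:1][S:5]1(=O)=O>>C/[CH:3]=[CH:7]\[C:4](c1ccc(Cl)cc1)=[CH2:1].O=[S:5]=O` are C3-S5 and C1-S5, and both break. The reactant is a ring of five atoms, with a sulfur that carries two oxygens. C3-C7 rises to a double bond, C4-C1 rises to a double bond, and C7-C4 drops to a single bond. The sulfur leaves with its two oxygens as a small molecule of its own.

As drawn, from left to right, this step is a cheletropic loss of sulfur dioxide from a 3-sulfolene to a diene.

A chemist planning this step wants one figure for the climb, and a calculation can quote that climb in several ways. How high is the saddle point? How does the figure move from one kind of energy to the next? From which point on the path does the count start?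

What follows is electronic energy at ωB97M-V/def2-TZVP on geometries from B3LYP-D3(BJ)/def2-SVP in the gas phase wherever nothing else is named, with each barrier counted from the reactant at its lowest located minimum.

On that footing, the saddle point carries a barrier of 38.3 kcal/mol in electronic energy above the reactant at its lowest located minimum at ωB97M-V/def2-TZVP//B3LYP-D3(BJ)/def2-SVP in the gas phase.

With zero-point energy counted in, the same saddle point stands at a barrier of 36.1 kcal/mol in electronic energy with zero-point energy above the reactant at its lowest located minimum at ωB97M-V/def2-TZVP//B3LYP-D3(BJ)/def2-SVP in the gas phase. The shift itself can be read on the geometry level: going from electronic energy to electronic energy with zero-point energy at B3LYP-D3(BJ)/def2-SVP in the gas phase lowers the barrier, counted from the reactant at its lowest located minimum, by 2.1 kcal/mol.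

Enthalpy is the next kind, with a barrier of 36.5 kcal/mol in enthalpy above the reactant at its lowest located minimum at ωB97M-V/def2-TZVP//B3LYP-D3(BJ)/def2-SVP in the gas phase. Seen the same way, going from electronic energy to enthalpy at B3LYP-D3(BJ)/def2-SVP in the gas phase lowers the barrier, counted from the reactant at its lowest located minimum, by 1.8 kcal/mol.

Free energy comes next, and the harmonic treatment gives a barrier of 35.7 kcal/mol in free energy (harmonic, 1 atm) above the reactant at its lowest located minimum at ωB97M-V/def2-TZVP//B3LYP-D3(BJ)/def2-SVP in the gas phase. As a shift, going from electronic energy to free energy (harmonic, 1 atm) at B3LYP-D3(BJ)/def2-SVP in the gas phase lowers the barrier, counted from the reactant at its lowest located minimum, by 2.6 kcal/mol.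

With the low modes handled after Grimme, the figure becomes a barrier of 35.6 kcal/mol in free energy (low modes after Grimme, 1 atm) above the reactant at its lowest located minimum at ωB97M-V/def2-TZVP//B3LYP-D3(BJ)/def2-SVP in the gas phase.

The standard state of a free energy is the reference condition for each species: a set concentration for dissolved species, a set pressure for gases.

Moved to the concentration scale, the harmonic treatment gives a barrier of 35.7 kcal/mol in free energy (harmonic, 1 M) above the reactant at its lowest located minimum at ωB97M-V/def2-TZVP//B3LYP-D3(BJ)/def2-SVP in the gas phase. The Grimme treatment on that scale gives a barrier of 35.6 kcal/mol in free energy (low modes after Grimme, 1 M) above the reactant at its lowest located minimum at ωB97M-V/def2-TZVP//B3LYP-D3(BJ)/def2-SVP in the gas phase.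

That leaves the starting point of the count. One molecule enters this step, so there are no two partners to keep apart or to pair up.

The path traced from the saddle point ends on the reactant side at a minimum of its own, and from there the calculation gives a barrier of 37.6 kcal/mol in electronic energy above the minimum at the reactant end of the path at ωB97M-V/def2-TZVP//B3LYP-D3(BJ)/def2-SVP in the gas phase.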